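Start with the drawing, `[H]/N=[CH:5]/[CH3:8].CN(N)[N:3]=[CH2:9]>>N=[C:5]=[CH2:8].CN(N)[NH:3][CH3:9]`: C5 carries a hydrogen and an imine nitrogen and stands next to the methyl carbon C8, while in the other molecule N3 is bonded to a nitrogen bearing a methyl group and an amino group, and C9 is a methylene end. A carbon-hydrogen bond forms, a hydrogen-nitrogen bond forms, two carbon-hydrogen bonds break, a carbon-carbon single bond becomes a double bond and a carbon-nitrogen double bond becomes a single bond: this step and the other members of its class, steps that start from two molecules, taken from a public data set and computed anew, share this pattern of bonds. Membership goes by the changing bonds and by which of them share an atom, not by what else the molecules bear; the largest member has 9 non-hydrogen atoms. The first molecule, `[H]/N=[CH:5]/[CH3:8]`, is a two-carbon imine whose nitrogen bears one hydrogen. The second, `[CH2:9]=[N:3]N(C)N`, has a methylene group double-bonded to N3. Both hydrogens that change partners come from the imine and end on the carbon-nitrogen double bond of the second molecule. On one side, C8-H8 breaks and C9-H8 forms. On the other, C5-H5 breaks and N3-H5 forms. C8-C5 rises to a double bond and C9-N3 drops to a single bond. At the saddle point C5, C8, H8, C9, N3 and H5 form a ring of six atoms. The imine becomes `[CH2:8]=[C:5]=N`, in which C5 holds double bonds to C8 and to its nitrogen, and C8 is a methylene end. The second molecule becomes `[CH3:9][NH:3]N(C)N`, in which N3 bears the former H5 and C9 is a methyl group carrying the former H8. The two barriers told here count from the separated molecules; in this class two molecules meet at the saddle point; all at B3LYP-D3(BJ)/def2-SVP in the gas phase, the geometries and harmonic frequencies too. Zero-point energy is what a molecule's vibrations keep at absolute zero; a barrier takes in its change from starting point to saddle point. In electronic energy the barrier is 56.5 kcal/mol, with zero-point energy 52.9 kcal/mol: this step's correction comes to -3.6 kcal/mol. The class is counted over 43 steps: their median correction is -3.1 kcal/mol, and four in five of them fall between -3.8 kcal/mol and -2.5 kcal/mol; the step told here lies inside that range. A margin of 0.7 kcal/mol around the electronic barrier less 3.1 kcal/mol took in at least four in five of these steps: keep it for a further step. Here: 56.5 kcal/mol less 3.1 kcal/mol leaves 53.4 kcal/mol, against 52.9 kcal/mol computed: 0.5 kcal/mol apart, inside the margin. B3LYP-D3(BJ)/def2-SVP puts this step's electronic barrier too low: on the same geometries ωB97M-V/def2-TZVP gives 66.4 kcal/mol.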